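Student: Which bonds have to break in `C[C:1]1=[C:8](c2ccoc2)[N:9](C)[C:6](=[O:7])[C:2]1=O>>C[C:1](/[C:8](c1ccoc1)=[N:9]/C)=[C:2]=O.[C-:6]#[O+:7]`, and what stands on each side?

Tutor: N9-C6 and C6-C2 are the two bonds that break, and C6 is the atom they share. As drawn, from left to right, this step is a loss of carbon monoxide from a pyrrole-2,3-dione to an imidoylketene. On the left stands one molecule, a five-membered ring made of C1, C2, C6, N9 and C8. In it, C6 and C2 are both carbonyl carbons, O7 is the oxygen on C6, and a double bond joins C1 to C8. On the right stand two molecules. One is the open-chain imidoylketene, with C2 as the central carbon of the ketene unit, double-bonded to C1 on one side and to its oxygen on the other. The other is carbon monoxide, made of C6 and O7 alone, drawn with a formal negative charge on C6 and a formal positive charge on O7. No two atoms that are apart on the left are joined on the right; what is new lies in the bond orders as drawn. N9-C8 rises to a double bond. C2-C1 rises to a double bond. C6-O7 rises to a triple bond. C1-C8 drops to a single bond. N9 bears a methyl group and C1 bears another, while C8 bears a furan ring, attached through a ring carbon that has no bond to the furan oxygen.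

Everything here is at B3LYP-D3(BJ)/def2-SVP in the gas phase, the geometries and harmonic frequencies too; both reaction energies are differences between the separate, relaxed molecules of the two sides, product side less reactant side; the class is one in which one molecule becomes two; free energies are for ideal gases at 298.15 K, each species at 1 atm. The electronic reaction energy of this step, 43.9 kcal/mol, becomes 27.3 kcal/mol in free energy: the correction amounts to -16.6 kcal/mol. One molecule ends as two, so vibration has turned into free motion: the entropy term alone comes to -13.4 kcal/mol; beside the entropy term stands -3.2 kcal/mol of zero-point energy and thermal enthalpy. Across all classes, over 8,144 computed steps in which one molecule becomes two (none larger than 24 non-hydrogen atoms), the median of the corrections is -15.1 kcal/mol and four in five fall between -17.1 kcal/mol and -13.3 kcal/mol; for a similar step of a class not counted here: take 15.1 kcal/mol off its electronic reaction energy; margin 2.0 kcal/mol. That margin comes from the steps counted, most of which lose a small molecule, and does not hold for every class: many steps that split a molecule take off about 18 kcal/mol. Set apart as this class, 226 counted steps show a median correction of -16.5 kcal/mol, with -17.0 kcal/mol to -15.8 kcal/mol for four in five; this step lies inside that range. To estimate the reaction energy in free energy of a further step of this class, take 16.5 kcal/mol off its electronic reaction energy and allow 0.7 kcal/mol, as far as that range reaches from the median; a margin here is on the correction alone, not on the reaction energy's own accuracy. For this step the coarser estimate is 28.8 kcal/mol, the computed value 27.3 kcal/mol: 1.5 kcal/mol away, inside the coarser rule's margin of 2.0 kcal/mol. The class's rule, worked likewise: 43.9 kcal/mol less 16.5 kcal/mol gives 27.4 kcal/mol, 0.1 kcal/mol from the computed 27.3 kcal/mol, inside the class's margin of 0.7 kcal/mol; the nearer estimate is the class's. B3LYP-D3(BJ)/def2-SVP puts this step's electronic reaction energy too high: on the same geometries ωB97M-V/def2-TZVP gives +32.7 kcal/mol.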